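Let us take this case slowly, and begin with what all four paths share. The two starting molecules are the same every time: the diene `C/[CH:7]=[CH:9]/[CH:3]=[CH2:8]`, which carries a methyl group on C7 and ends in a methylene group at C8, and the five-membered lactone `O=C1OC[CH:1]=[CH:6]1`, whose ring double bond joins C1 and C6. C6 is the carbon next to the carbonyl group; C1 is the carbon next to the ring methylene group that leads to the oxygen. In every path the two ends of the diene, C7 and C8, each bond to one carbon of that double bond, and the reacting atoms form a ring of six atoms at the transition state. In the drawn products C3-C9 rises to a double bond, while C8-C3, C9-C7 and C1-C6 each drop to a single bond.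

Where do the paths part? You can pair the ends in two ways. In the two ortho paths the new bonds are C8-C1 and C7-C6, and the methyl-bearing carbon ends up beside the carbon that holds the carbonyl group. In the two meta paths the new bonds are C8-C6 and C7-C1. Each pairing then comes as exo and as endo, and the two differ in the configuration at C7 of the product. For the exo ortho path the whole change reads `C/[CH:7]=[CH:9]/[CH:3]=[CH2:8].O=C1OC[CH:1]=[CH:6]1>>C[C@@H:7]1[CH:9]=[CH:3][CH2:8][C@H:1]2COC(=O)[C@@H:6]12`. The other three products are `C[C@@H]1C=CC[C@H]2C(=O)OC[C@@H]12` for exo meta, `C[C@H]1C=CC[C@H]2COC(=O)[C@H]21` for endo ortho and `C[C@H]1C=CC[C@H]2C(=O)OC[C@@H]12` for endo meta.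

That leaves you with three questions. How far apart are the two pairs of carbons at each transition state? How much of its change has each new bond made there? And how high is each barrier?

A word on terms: by bond order is meant the Wiberg bond order in the IAO basis, at B3LYP-D3(BJ)/def2-SVP.

Take exo ortho to start. The optimised transition state has 2.11 Å for C8-C1 and 2.41 Å for C7-C6 at the transition state of the exo ortho path. On the progress of these two bonds, C8-C1 has made 43% of its change in bond order, and C7-C6 has made 28% of its change in bond order.

Now exo meta, where the partners of C7 and C8 are exchanged. Here the saddle point shows 2.27 Å for C8-C6 and 2.22 Å for C7-C1 at the transition state of the exo meta path. In bond order, C8-C6 has made 33% of its change in bond order, and C7-C1 has made 37% of its change in bond order.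

What about endo ortho? You find that C7-C6 at the transition state of the endo ortho path, 2.46 Å, is longer than C8-C1, 2.06 Å. As for progress, C8-C1 has made 47% of its change in bond order at the transition state of the endo ortho path, and C7-C6 has made 27% of its change in bond order. The calculation adds that C8-C1 is further along than C7-C6 at the transition state of the endo ortho path.

Endo meta completes the set: C8-C6 at the transition state of the endo meta path, 2.29 Å, is longer than C7-C1, 2.20 Å. For the bond orders, C8-C6 has made 32% of its change in bond order at the transition state of the endo meta path, and C7-C1 has made 38% of its change in bond order. And where along the way do these four saddle points lie? In the calculation, the transition state is early in all four paths.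

Now the energies, and you need the convention before any number: barriers are counted from the separated molecules; unless something else is named they are given in electronic energy, in the gas phase, at ωB97M-V/def2-TZVP//B3LYP-D3(BJ)/def2-SVP.

Exo ortho has a barrier on the exo ortho path of 19.1 kcal/mol in electronic energy above the separated molecules at ωB97M-V/def2-TZVP//B3LYP-D3(BJ)/def2-SVP in the gas phase. Exo meta comes to a barrier on the exo meta path of 20.7 kcal/mol in electronic energy above the separated molecules at ωB97M-V/def2-TZVP//B3LYP-D3(BJ)/def2-SVP in the gas phase. Endo ortho shows a barrier on the endo ortho path of 19.1 kcal/mol in electronic energy above the separated molecules at ωB97M-V/def2-TZVP//B3LYP-D3(BJ)/def2-SVP in the gas phase. Endo meta has a barrier on the endo meta path of 19.9 kcal/mol in electronic energy above the separated molecules at ωB97M-V/def2-TZVP//B3LYP-D3(BJ)/def2-SVP in the gas phase. Across the four you have a range of 1.6 kcal/mol between the lowest and the highest value of the barrier in electronic energy above the separated molecules at ωB97M-V/def2-TZVP//B3LYP-D3(BJ)/def2-SVP in the gas phase in the series.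

How do the products compare? Computed for all four, in rising order of the reaction energy in electronic energy between the separate, relaxed molecules of the two sides at ωB97M-V/def2-TZVP//B3LYP-D3(BJ)/def2-SVP in the gas phase: the exo meta path, -42.3 kcal/mol, and the exo ortho path, -41.9 kcal/mol, about the same; the endo meta path, -40.3 kcal/mol, and the endo ortho path, -39.8 kcal/mol, about the same.

Set the paths side by side, one pair at a time. Within the exo pair, the barrier in electronic energy above the separated molecules at ωB97M-V/def2-TZVP//B3LYP-D3(BJ)/def2-SVP in the gas phase on the exo meta path, 20.7 kcal/mol, is higher than that on the exo ortho path, 19.1 kcal/mol. Between exo ortho and endo meta, the barrier in electronic energy above the separated molecules at ωB97M-V/def2-TZVP//B3LYP-D3(BJ)/def2-SVP in the gas phase on the exo ortho path, 19.1 kcal/mol, and that on the endo meta path, 19.9 kcal/mol, are about the same. For the two ortho paths, the barrier in electronic energy above the separated molecules at ωB97M-V/def2-TZVP//B3LYP-D3(BJ)/def2-SVP in the gas phase of the exo ortho path and that of the endo ortho path lie 0.0 kcal/mol apart, which counts as about the same. On the verdict, the exo ortho path and the endo ortho path lie too close to name a winner.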